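As drawn, the reactant `C=[C:1]([N:5]=[C:6]=[CH:7]C)[CH3:3]` carries three groups on C1: a terminal methylene group, the methyl carbon C3, and the nitrogen N5. N5 is doubly bonded to C6, and C6 is doubly bonded to C7, so the chain from N5 to C7 is a cumulated unit. C7 bears one hydrogen and one methyl group. The methyl carbon C3 and the carbon C7 are thus separated by the three atoms C1, N5 and C6.

The product `C=[C:1]=[N+:5]=[C-:6][CH:7](C)[CH3:3]` holds the same atoms in another arrangement. C3 now sits on C7, which thereby carries two methyl groups and a hydrogen, an isopropyl end. C1 has given up its methyl group and keeps only the methylene carbon and N5, each drawn with a double bond. N5 is written with a positive formal charge and C6 with a negative one. The bookkeeping of the whole change, `C=[C:1]([N:5]=[C:6]=[CH:7]C)[CH3:3]>>C=[C:1]=[N+:5]=[C-:6][CH:7](C)[CH3:3]`, is brief. C3-C7 forms and C3-C1 breaks. C7-C6 drops to a single bond. C1-N5 rises to a double bond. A methyl group is handed from one end of a four-atom chain to the other, and it is the carbon C3 that holds both the old and the new bond.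

Several things are left open by the drawings. Does the methyl group pass across in a single event, or does it rest somewhere between C1 and C7? Where along the transfer does the transition state lie? How are the two bonds to C3 divided at that point? And how high is the barrier of such a migration?

Two conventions are needed for the discussion: the bond orders are of Wiberg's kind, in the IAO basis, and what follows is electronic energy at B3LYP-D3(BJ)/def2-SVP in the gas phase wherever nothing else is named, with each barrier counted from the minimum at the reactant end of the path. On the course of the transfer, the path runs in one stage.

The place to begin is the start of the stretch, with attention to the two distances from C3, one to the carbon it is attached to and one to the carbon it is bound for. In the calculation, 3% into the stretch of the path in which the bonds change, the electronic energy at B3LYP-D3(BJ)/def2-SVP in the gas phase stands at 52.6 kcal/mol above the minimum at the reactant end of the path; C3-C7 is 2.41 Å long (bond order 0.05), C3-C1 is 1.73 Å long (0.95).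

The next thing to look at is the top of the profile, and again the pair of contacts that C3 keeps with C1 and C7. Its position is quickly stated: the transition state comes at 56% of the stretch of the path in which the bonds change. At this geometry, 56% into the stretch of the path in which the bonds change, the electronic energy at B3LYP-D3(BJ)/def2-SVP in the gas phase stands at 94.8 kcal/mol above the minimum at the reactant end of the path; C3-C7 is 2.02 Å long (bond order 0.55), C3-C1 is 2.10 Å long (0.45). As to the division between the two bonds, at the transition state, C3-C1 and C3-C7 are about equally far along. On the same measure, judged by how far the bond changes have come, the transition state is central.

What remains is the height of the profile. The computed path has a 94.8 kcal/mol barrier in electronic energy above the minimum at the reactant end of the path at B3LYP-D3(BJ)/def2-SVP in the gas phase. A single-point evaluation on the same geometries yields a 98.4 kcal/mol barrier in electronic energy above the minimum at the reactant end of the path at ωB97M-V/def2-TZVP//B3LYP-D3(BJ)/def2-SVP in the gas phase.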